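`C[N+:1](=[CH2:4])[N-:8]C(=O)C(F)(F)F.CC(=O)O[CH:6]=[CH2:9]`

Two bonds have to be made on this board, C4-C6 and N8-C9, and the reaction as drawn is `C[N+:1](=[CH2:4])[N-:8]C(=O)C(F)(F)F.CC(=O)O[CH:6]=[CH2:9]>>CC(=O)O[C@@H:6]1[CH2:4][N:1](C)[N:8](C(=O)C(F)(F)F)[CH2:9]1`. As drawn, from left to right, this step is a 1,3-dipolar cycloaddition of an azomethine imine to an alkene. Let us take the partners one at a time and read each as drawn. The dipole is `C[N+:1](=[CH2:4])[N-:8]C(=O)C(F)(F)F`. In it, N1 carries a formal positive charge, a methyl group and a double bond to the methylene carbon C4. N1 is also joined to N8, which carries a formal negative charge and the trifluoroacetyl group. N1 stands in the middle of the three atoms C4, N1 and N8. The alkene is `CC(=O)O[CH:6]=[CH2:9]`. Its double bond joins C6 to C9; C6 bears the acetoxy group, and C9 is a methylene end. C4 and N8 are the two ends of the dipole, so each end has its partner on the alkene: C4 goes to C6, and N8 goes to C9. As drawn, C4-N1 drops to a single bond, and C6-C9 drops to a single bond. Nothing is lost from either partner: every atom of both stands in the product `CC(=O)O[C@@H:6]1[CH2:4][N:1](C)[N:8](C(=O)C(F)(F)F)[CH2:9]1`. Going round its ring, we pass C6, C4, N1, N8 and C9, and return to C6. The methyl group stays on N1, the trifluoroacetyl group stays on N8, and the acetoxy group stays on C6.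

Before we put any energy on the board, we fix our terms. What follows is electronic energy at B3LYP-D3(BJ)/def2-SVP in the gas phase, with each barrier counted from the complex of the two partners, wherever nothing else is named. For the bonds on the board, by bond order is meant the Wiberg bond order in the IAO basis. Now we follow the reaction from the reactant end to the product end. The path has a single stage. The shape of the transition state is endo.

Where does the transition state lie, and what are the distances C4-C6 and N8-C9 there? 43% into the stretch of the path in which the bonds change, the electronic energy at B3LYP-D3(BJ)/def2-SVP in the gas phase stands at 10.0 kcal/mol above the complex of the two partners; C4-C6 is 2.18 Å long (bond order 0.37), N8-C9 is 2.25 Å long (0.29). How high is the barrier? The calculation gives a 10.0 kcal/mol barrier at B3LYP-D3(BJ)/def2-SVP in the gas phase, in electronic energy, above the complex of the two partners. Right beside it stands a 14.3 kcal/mol barrier at ωB97M-V/def2-TZVP//B3LYP-D3(BJ)/def2-SVP in the gas phase, in electronic energy, above the complex of the two partners. Does this transition state count as early or late? Early or late is judged here by the bond orders: on average the two forming bonds have come 33% of their way at the transition state (early under 40%, late over 60%), which makes it early; the place on the way, in per cent of the stretch, is a second measure.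

Our eyes go back to C4-C6 and N8-C9. 100% into the stretch of the path in which the bonds change, the electronic energy at B3LYP-D3(BJ)/def2-SVP in the gas phase stands at 26.8 kcal/mol below the complex of the two partners; C4-C6 is 1.56 Å long (bond order 0.96), N8-C9 is 1.64 Å long (0.88). From the point at 100% of that stretch the energy has 10.9 kcal/mol yet to fall to the minimum at the product end of the path. The step carries a -37.7 kcal/mol reaction energy at B3LYP-D3(BJ)/def2-SVP in the gas phase, in electronic energy, between the minima at the two ends of the path.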